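Student: Which bonds have to be made and broken in `C[C:4](=[CH2:6])[C-:1](c1ccccc1Cl)[N+:3](C)=[CH2:9]>>C[C:4]1=[C:1](c2ccccc2Cl)[N:3](C)[CH2:9][CH2:6]1`, and what margin do I keep on a further step of this kind?

Tutor: Start with C9-C6, the new bond, which joins the two methylene ends of the chain. Nothing is broken outright: every other bonded pair on the left stays bonded on the right. N3-C9 drops to a single bond. C4-C6 drops to a single bond as well, and C1-C4 rises to a double bond. The step drawn here, read from left to right, is a 1,5-electrocyclisation of a C-vinyl azomethine ylide.

Now look at each side in turn. The left side is an open chain with two formal charges: the negative one on C1 and the positive one on N3. C1 is bonded to N3, to C4 and to a chlorophenyl ring, whose chlorine lies on the ring carbon next to the point of attachment. N3 carries a methyl group, and C4 carries one too. C9 and C6 each carry two hydrogens. The right side is a neutral molecule with no formal charges, built on a five-membered ring of one nitrogen and four carbons. N3 there has three single bonds, to C1, C9 and its methyl group.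

A reaction energy is the difference between the reactant and the product, each at its lowest located minimum; the energies are electronic, in the gas phase; both levels are run on one set of geometries, from B3LYP-D3(BJ)/def2-SVP. At B3LYP-D3(BJ)/def2-SVP this step's reaction energy is -42.2 kcal/mol; at B3LYP-D3(BJ)/def2-TZVP it is -39.8 kcal/mol: a shift of +2.4 kcal/mol. In this class, with 169 steps counted, the shift has a median of +2.8 kcal/mol, eight of ten from +2.3 kcal/mol to +3.8 kcal/mol; among those counted, this step lies inside that span. For a further step in this class, add 2.8 kcal/mol to its reaction energy at B3LYP-D3(BJ)/def2-SVP to estimate the one at B3LYP-D3(BJ)/def2-TZVP, with a margin of 1.0 kcal/mol, that span's farthest reach from its median; such a margin covers the move from one level to the other and says nothing of the error left at the second. On this step: -42.2 kcal/mol plus 2.8 kcal/mol gives -39.4 kcal/mol; at B3LYP-D3(BJ)/def2-TZVP the calculation gives -39.8 kcal/mol, a gap of 0.4 kcal/mol, inside the margin; if the 2.8 kcal/mol is left out, the gap comes to 2.4 kcal/mol.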